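I start with what the forecaster could see. It had the two drawn molecules, the product, the bonds that change, the method and the medium. It had no energy, no length, no bond order from any calculation. I want to walk the same road and then look at the numbers.

The structures come before anything else. To name them, partner A is `[CH2-:2]/[N+:8](C)=[CH:9]/C#N`, which bears C2, N8 and C9, and partner B is `[CH2:5]=[CH:6]CC#N`, which bears C5 and C6. In partner A the nitrogen N8 carries a methyl group and a formal positive charge. On one side of it sits the methylene end C2 with a formal negative charge. On the other side sits C9, which bears one hydrogen and a cyano group. Partner B has a terminal double bond, C5 being the methylene end and C6 the carbon that bears the cyanomethyl group. The product is `C[N:8]1[CH2:2][CH2:5][C@@H:6](CC#N)[C@H:9]1C#N`, a saturated five-membered ring with one nitrogen. To get there, C2-C5 forms and C9-C6 forms. In the drawn product C6-C5 drops to a single bond, and so does N8-C9.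

Now the forecast. The forecaster reasoned that the cyano group on C9 pulls electron density toward that end, so that C2 should be the more nucleophilic terminus. The forecaster expected that C5 would be the open end of the alkene and that the accepting orbital would weigh toward it. From this it expected C2-C5 to be the shorter of the two forming bonds at the transition state. It expected C9-C6 to be the longer one, because two substituted carbons would have to meet there. On the barrier, the forecaster argued that the alkene has no conjugation to activate it, so the climb should be neither small nor large. It also reasoned that two sigma bonds would replace two pi bonds, so that the step should release a great deal of energy. The forecaster concluded that such a step should have an early transition state, with both new bonds still long.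

I commit to that and turn to the calculation. Geometry comes before energy. The optimised saddle point has C2-C5 at 2.29 Å at the transition state. On this length, the forecast of 2.20 Å for C2-C5 came out 0.09 Å too short, which counts as a hit. Next to it I find C9-C6 at 2.49 Å. The forecast of 2.40 Å for C9-C6 came out 0.09 Å too short, which counts as a hit. For scale, the finished ring shows C2-C5 at 1.54 Å at the product end of the path and C9-C6 at 1.59 Å.

Now I need an energy, and a convention for it: unless something else is named, an energy here is an electronic energy at B3LYP-D3(BJ)/def2-TZVP on geometries from B3LYP-D3(BJ)/def2-SVP in the gas phase, and a barrier is counted from the separated molecules. The ring closure comes with a -52.4 kcal/mol reaction energy in electronic energy between the separate, relaxed molecules of the two sides at B3LYP-D3(BJ)/def2-TZVP//B3LYP-D3(BJ)/def2-SVP in the gas phase. How high is the saddle point? One answer I get is a barrier in electronic energy above the separated molecules at B3LYP-D3(BJ)/def2-SVP in the gas phase that comes to -4.3 kcal/mol. That number splits into parts. One part is an electronic distortion energy of partner A of 9.5 kcal/mol at B3LYP-D3(BJ)/def2-SVP in the gas phase. Another is an electronic distortion energy of partner B of 6.5 kcal/mol at B3LYP-D3(BJ)/def2-SVP in the gas phase. Against these stands an electronic interaction energy of -20.4 kcal/mol between the two distorted partners at the transition state at B3LYP-D3(BJ)/def2-SVP in the gas phase. Then the calculation returns a barrier in electronic energy above the separated molecules at B3LYP-D3(BJ)/def2-TZVP//B3LYP-D3(BJ)/def2-SVP in the gas phase that comes to -0.6 kcal/mol. For the barrier, then, the blind forecast of 14.0 kcal/mol for the barrier in electronic energy above the separated molecules at B3LYP-D3(BJ)/def2-TZVP//B3LYP-D3(BJ)/def2-SVP in the gas phase came out 14.6 kcal/mol too high.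

The remaining question is where on the path the saddle point sits. I need a definition: by bond order is meant the Wiberg bond order in the IAO basis, by charge the IAO charge, at B3LYP-D3(BJ)/def2-SVP. Counted that way, C2-C5 has covered 32% of the way to its product bond order at the transition state, and C9-C6 has covered 24% of the way to its product bond order. The old double bond of partner B shows a bond order of 1.62 for C6-C5. Over both new bonds, on average the two forming bonds stand at 28% of their change in bond order. Regarding the position of the saddle point, the blind forecast that the transition state would be early holds: this is an early transition state. This step's reaction energy is better taken from ωB97M-V/def2-TZVP, which on the same geometries gives -65.7 kcal/mol. ωB97M-V/def2-TZVP also gives this step a barrier of 0.0 kcal/mol, though there it is not clearly the better level.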